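The reactant `C/C(OC(C)C)=[C:4]1/[CH2:8][C:2](=O)[O:6]1` is a four-membered ring of C4, C8, C2 and O6. C2 carries a carbonyl oxygen and is bonded to the ring oxygen O6, so the ring is a lactone. C8 is a methylene group that links C2 to C4. C4 bears O6 and an exocyclic double bond. The far carbon of that double bond carries a methyl group and an isopropoxy group, so the exocyclic unit is an enol ether.

Two ways of splitting this ring start from the same structure. The first is drawn as `C/C(OC(C)C)=[C:4]1/[CH2:8][C:2](=O)[O:6]1>>CC(OC(C)C)=[C:4]=[CH2:8].O=[C:2]=[O:6]`. Here C8-C2 and O6-C4 break. C8-C4 rises to a double bond, and C2-O6 rises to a double bond. The fragments are the allene `C=C=C(C)OC(C)C` and carbon dioxide, `O=C=O`. The second is drawn as `C/C(OC(C)C)=[C:4]1/[CH2:8][C:2](=O)[O:6]1>>CC(OC(C)C)=[C:4]=[O:6].O=[C:2]=[CH2:8]`. Here C8-C4 and C2-O6 break. C8-C2 rises to a double bond, and O6-C4 rises to a double bond. The fragments are the substituted ketene `CC(=C=O)OC(C)C` and the parent ketene, `C=C=O`. Each of the four ring bonds thus breaks on one path and rises to a double bond on the other.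

The forecaster reasoned that the enol ether group on C4 would be the decisive feature. It expected that charge on O6 would spread over the O6-C4 unit as C2-O6 stretched. It reasoned that the remaining C8-C4 bond would then break from a species already resembling two ketenes. The forecaster argued that stretching O6-C4 would put cationic character on C4 in an orbital that would gain nothing from the isopropoxy donor. It thought that the same donor would destabilise carbanionic character on C8. The forecaster also thought, mistakenly, that forming the allene would demand a twist of the new double bond inside the ring; in fact the C8 methylene group already lies perpendicular to the plane of the exocyclic alkene, as the allene requires. The forecaster expected that the loss of a ketene path would have the lower barrier. It also guessed the size of the gap.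

Barriers are counted from the reactant at its lowest located minimum; unless something else is named they are given in electronic energy, in the gas phase, at ωB97M-V/def2-TZVP//B3LYP-D3(BJ)/def2-SVP. The blind forecast that the loss of a ketene path would have the lower barrier does not hold: the barrier in electronic energy above the reactant at its lowest located minimum at ωB97M-V/def2-TZVP//B3LYP-D3(BJ)/def2-SVP in the gas phase on the loss of carbon dioxide path, 50.2 kcal/mol, is lower than that on the loss of a ketene path, 51.9 kcal/mol. On the size of the gap, the blind forecast of 8.0 kcal/mol for the gap by which the loss of a ketene path would lie below the other, both barriers taken in electronic energy above the reactant at its lowest located minimum at ωB97M-V/def2-TZVP//B3LYP-D3(BJ)/def2-SVP in the gas phase, came out 9.7 kcal/mol too large.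

The two bonds that break on each path give a measure of how far each path has come at its saddle point. For these structures, the bond orders are of Wiberg's kind, in the IAO basis and the charges are IAO charges, at B3LYP-D3(BJ)/def2-SVP. The optimised structure on the first fork has C8-C2 at 1.81 Å and O6-C4 at 2.14 Å at the transition state of the loss of carbon dioxide path. Of this pair of bonds, O6-C4 is further along than C8-C2 at the transition state of the loss of carbon dioxide path. The transition state of the loss of carbon dioxide path is late.

The second fork raises the same two questions. Its optimised structure has C8-C4 at 1.58 Å and C2-O6 at 2.43 Å at the transition state of the loss of a ketene path. In this structure, C2-O6 is further along than C8-C4 at the transition state of the loss of a ketene path. The transition state of the loss of a ketene path is central.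

The two barriers can now be set against each other. The barrier in electronic energy above the reactant at its lowest located minimum at ωB97M-V/def2-TZVP//B3LYP-D3(BJ)/def2-SVP in the gas phase of the loss of a ketene path lies 1.7 kcal/mol above that of the loss of carbon dioxide path. The loss of carbon dioxide path is favoured over the loss of a ketene path, of the paths computed. The barrier in electronic energy above the reactant at its lowest located minimum at B3LYP-D3(BJ)/def2-SVP in the gas phase on the loss of a ketene path, 48.0 kcal/mol, is higher than that on the loss of carbon dioxide path, 46.2 kcal/mol. The separated fragments offer a further point of comparison. The reaction energy in electronic energy between the separate, relaxed molecules of the two sides at ωB97M-V/def2-TZVP//B3LYP-D3(BJ)/def2-SVP in the gas phase on the loss of a ketene path, 37.8 kcal/mol, is higher than that on the loss of carbon dioxide path, -0.9 kcal/mol.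

The ring atoms of the two saddle points can also be compared one at a time. At the methylene carbon, the charge on C8 at the transition state of the loss of a ketene path, -0.31 e, is more positive than that at the transition state of the loss of carbon dioxide path, -0.39 e. At the carbonyl carbon, the charge on C2 at the transition state of the loss of carbon dioxide path, 0.60 e, is more positive than that at the transition state of the loss of a ketene path, 0.52 e. At the ring oxygen, the charge on O6 at the transition state of the loss of carbon dioxide path, -0.51 e, is more positive than that at the transition state of the loss of a ketene path, -0.57 e. At the ring carbon that bears the exocyclic double bond, the charge on C4 at the transition state of the loss of carbon dioxide path, 0.10 e, is more negative than that at the transition state of the loss of a ketene path, 0.23 e. Does the charge on C4 at the transition state go along with the barrier in this pair?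

In this pair the lower barrier in electronic energy above the reactant at its lowest located minimum at ωB97M-V/def2-TZVP//B3LYP-D3(BJ)/def2-SVP in the gas phase goes with the less positive charge on C4 at the transition state.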